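Before trusting any number, look at what the drawing alone can settle. One molecule is `C/[N+:2]([CH2-:1])=[CH:3]/[C:10](C)=[O:4]`. C1 is a bare methylene end with a formal negative charge. Its neighbour N2 carries a methyl group and a formal positive charge, and N2 is double-bonded to C3. C3 carries a hydrogen and the acetyl group, whose carbonyl atoms are C10 and O4. The other molecule is `Cl[C:7]#[CH:6]`, in which a triple bond joins C7, carrying the chlorine, to C6, carrying a hydrogen.

So each molecule brings one substituted carbon and one unsubstituted carbon. What has to be known is which end meets which, and the drawing leaves two answers open. One way runs `C/[N+:2]([CH2-:1])=[CH:3]/[C:10](C)=[O:4].Cl[C:7]#[CH:6]>>C[N:2]1[CH2:1][C:7](Cl)=[CH:6][C@H:3]1[C:10](C)=[O:4]`. Here C3-C6 forms and C1-C7 forms, giving `C[C:10](=[O:4])[C@@H:3]1[CH:6]=[C:7](Cl)[CH2:1][N:2]1C`. The name of this path is substituted carbon at unsubstituted carbon: C3, with its acetyl group, meets C6, with its hydrogen. The other way runs `C/[N+:2]([CH2-:1])=[CH:3]/[C:10](C)=[O:4].Cl[C:7]#[CH:6]>>C[N:2]1[CH2:1][CH:6]=[C:7](Cl)[C@@H:3]1[C:10](C)=[O:4]`. Here C3-C7 forms and C1-C6 forms, giving `C[C:10](=[O:4])[C@H:3]1[C:7](Cl)=[CH:6][CH2:1][N:2]1C`, and the name of this path is substituted carbon at substituted carbon. Two bonds form on either path, and each product is a five-membered ring holding the nitrogen. The chlorine-bearing C7 ends up bonded to C1 in the one product and to C3 in the other.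

What should one look for from the structures alone? The forecaster reasoned that C1 would carry most of the negative charge, which is probably mistaken, since the acetyl group draws much of that charge onto C3 and O4. It reasoned that the acetyl group would pull electron density from the other end and leave C3 the less nucleophilic terminus, a ranking that is probably mistaken too, since the enolate-like carbon is usually the more nucleophilic end of such a molecule. The forecaster thought that the chlorine would polarise the acceptor orbital of the alkyne toward C6 and would leave C7 less electrophilic. The forecaster assumed that the molecule with the acetyl group would act as the electron-rich partner. On those premises, a large coefficient at C1 should then pair with a large acceptor coefficient at C6. The alternative should force C3 onto C6 and C1 onto C7, a mismatch that should cost energy. The forecaster expected that the substituted carbon at substituted carbon path would have the lower barrier.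

Energies are given in electronic energy at ωB97M-V/def2-TZVP//B3LYP-D3(BJ)/def2-SVP in the gas phase and a barrier is counted from the separated molecules, unless something else is named. On the two barriers, the blind forecast that the substituted carbon at substituted carbon path would have the lower barrier does not hold: the barrier in electronic energy above the separated molecules at ωB97M-V/def2-TZVP//B3LYP-D3(BJ)/def2-SVP in the gas phase on the substituted carbon at unsubstituted carbon path, 6.0 kcal/mol, and that on the substituted carbon at substituted carbon path, 5.7 kcal/mol, are about the same.

Two heights say nothing yet about the structures at the top, so what do those look like? In both transition states the shape is s-cis: the non-reacting carbonyl group on C3 has its oxygen on the same side of its bond to C3 as the double bond C3-N2. How far have the new bonds come? Charges are IAO charges and bond orders are Wiberg bond orders in the IAO basis, at B3LYP-D3(BJ)/def2-SVP. C3-C6 has covered 17% of the way to its product bond order at the transition state of the substituted carbon at unsubstituted carbon path, and C1-C7 has covered 25% of the way to its product bond order. Now the rival pair. C3-C7 has covered 19% of the way to its product bond order at the transition state of the substituted carbon at substituted carbon path, and C1-C6 has covered 23% of the way to its product bond order. C1-C6 and C3-C7 are about equally far along at the transition state of the substituted carbon at substituted carbon path. Does either saddle point stand close to its product? The transition state is early in both paths.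

Can the charges tell the two apart? At the ends of the other molecule, the two paths are about the same in the charge on C3 and the charge on C1, all at the transition state. That leaves the two alkyne carbons. One saddle point shows -0.25 e on C6 at the transition state of the substituted carbon at unsubstituted carbon path and -0.13 e on C7. Its rival shows -0.13 e on C7 at the transition state of the substituted carbon at substituted carbon path and -0.26 e on C6.

A sceptic still wants the gap itself, stated as one number. The barrier in electronic energy above the separated molecules at ωB97M-V/def2-TZVP//B3LYP-D3(BJ)/def2-SVP in the gas phase of the substituted carbon at substituted carbon path and that of the substituted carbon at unsubstituted carbon path lie 0.3 kcal/mol apart, which counts as about the same. Can a name be put on either path? The substituted carbon at substituted carbon path and the substituted carbon at unsubstituted carbon path lie too close to name a winner. One check remains on those heights: the barrier in electronic energy above the separated molecules at B3LYP-D3(BJ)/def2-SVP in the gas phase on the substituted carbon at unsubstituted carbon path, 2.8 kcal/mol, and that on the substituted carbon at substituted carbon path, 2.0 kcal/mol, are about the same. And what of the far end of each path, once the ring stands? The reaction energy in electronic energy between the separate, relaxed molecules of the two sides at ωB97M-V/def2-TZVP//B3LYP-D3(BJ)/def2-SVP in the gas phase on the substituted carbon at unsubstituted carbon path, -78.7 kcal/mol, is lower than that on the substituted carbon at substituted carbon path, -76.2 kcal/mol.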